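Take the step as drawn: `Clc1ccccc1-[c:2]1[n:8][n:7][cH:11][n:1][n:9]1.FC(F)(F)C(F)(F)[CH:3]=[CH2:6]>>FC(F)(F)C(F)(F)[C@H:3]1[C@:2]2(c3ccccc3Cl)[N:8]=[N:7][C@@H:11]([N:1]=[N:9]2)[CH2:6]1`. What sits on the reacting atoms? C2 carries the ortho-chlorophenyl group and C11 carries just a hydrogen. The first molecule is a six-membered ring of two carbons and four nitrogens. On the alkene, C3 bears the pentafluoroethyl group and C6 is a bare methylene end. Which bonds must change? C2-C3 and C11-C6 are the two new bonds, C3-C6 drops to a single bond, and N9-N1 and N8-N7 each rise to a double bond.

The step drawn here, read from left to right, is a Diels-Alder reaction of an azine with an alkene or allene.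

So how high would you put the barrier from the structures alone? The forecaster reasoned that this ring would want an electron-rich alkene. It reasoned that the pentafluoroethyl group would drain electron density from the double bond and leave the partners poorly matched. It thought that joining C3 to C2 would put the substituents of both partners on adjacent atoms and that the ortho chlorine would hinder the approach further. The aryl ring should also lose its conjugation with the six-membered ring once C2 becomes tetrahedral. The forecaster expected a barrier clearly above that of well-matched partners.

And the overall energy? The forecaster reasoned that two sigma bonds in place of two pi bonds would be strongly favourable. It expected the ring to give up some stabilisation. The bicyclic adduct with its two azo units should pay for that frame, and the quaternary C2 next to C3 should add a further penalty. The forecaster concluded that the step would run clearly downhill by a moderate amount.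

Now to the calculation. The setting, unless another is named: electronic energy, ωB97M-V/def2-TZVP//B3LYP-D3(BJ)/def2-SVP, the gas phase, with a barrier measured from the separated molecules. For this saddle point the calculation finds a 14.6 kcal/mol barrier at ωB97M-V/def2-TZVP//B3LYP-D3(BJ)/def2-SVP in the gas phase, in electronic energy, above the separated molecules. The blind forecast of 24.0 kcal/mol for the barrier in electronic energy above the separated molecules at ωB97M-V/def2-TZVP//B3LYP-D3(BJ)/def2-SVP in the gas phase proved 9.4 kcal/mol too high.

What happens when you change the level? On the geometries optimised at B3LYP-D3(BJ)/def2-SVP, the saddle point's and those of the minima on both sides, the barrier in electronic energy above the separated molecules in the gas phase comes to 8.2 kcal/mol at B3LYP-D3(BJ)/def2-SVP, 11.8 kcal/mol at M06-2X/6-311+G(d,p), 9.6 kcal/mol at M06-2X/6-31G(d), 14.9 kcal/mol at ωB97X-D/6-311+G(d,p) and 14.6 kcal/mol at ωB97M-V/def2-TZVP. How far does each one move from the geometry's own value? Set against B3LYP-D3(BJ)/def2-SVP, M06-2X/6-31G(d)//B3LYP-D3(BJ)/def2-SVP raises the barrier, counted from the separated molecules, by 1.4 kcal/mol; both barriers are in electronic energy in the gas phase. Next, set against B3LYP-D3(BJ)/def2-SVP, M06-2X/6-311+G(d,p)//B3LYP-D3(BJ)/def2-SVP raises the barrier, counted from the separated molecules, by 3.6 kcal/mol; both barriers are in electronic energy in the gas phase. Finally, set against B3LYP-D3(BJ)/def2-SVP, ωB97X-D/6-311+G(d,p)//B3LYP-D3(BJ)/def2-SVP raises the barrier, counted from the separated molecules, by 6.7 kcal/mol; both barriers are in electronic energy in the gas phase.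

Where does the step lead? The path ends with a -13.7 kcal/mol reaction energy at B3LYP-D3(BJ)/def2-SVP in the gas phase, in electronic energy, between the minima at the two ends of the path. The same path carries a -18.2 kcal/mol reaction energy at ωB97M-V/def2-TZVP//B3LYP-D3(BJ)/def2-SVP in the gas phase, in electronic energy, between the minima at the two ends of the path. You also find a -23.6 kcal/mol reaction energy at ωB97M-V/def2-TZVP//B3LYP-D3(BJ)/def2-SVP in the gas phase, in electronic energy, between the separate, relaxed molecules of the two sides. The blind forecast of -20.0 kcal/mol for the reaction energy in electronic energy between the separate, relaxed molecules of the two sides at ωB97M-V/def2-TZVP//B3LYP-D3(BJ)/def2-SVP in the gas phase proved 3.6 kcal/mol too high.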